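`C=[C:4]1C=[C:5]1[CH:7]=[N+:2]=[C-:6]C`

How far does the barrier of this ring-opening step depend on the kind of calculation, and what should I allow for on the next step of its kind?

Take the drawing as it stands: a methylene group sits on C4, a methyl group sits on C6, and C5 carries C7, which bears one hydrogen: `C=[C:4]1C=[C:5]1[CH:7]=[N+:2]=[C-:6]C>>C=[C:4]1C=[C:5]=[CH:7][N:2]=[C:6]1C`. A class here gathers steps in which the same bonds change; in this step a carbon-carbon bond forms, a carbon-carbon bond breaks, a carbon-carbon single bond becomes a double bond and a carbon-nitrogen double bond becomes a single bond; its fellow members are steps that start from one molecule, from a public data set, recomputed here. The class takes in which changing bonds share an atom and leaves out all else in a structure; in size the members go up to 9 non-hydrogen atoms.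

The reactant is a single molecule built on a three-membered carbon ring. That ring consists of C4, C5 and one further carbon bearing a hydrogen, with a double bond between this carbon and C5. C4 holds its methylene group by a double bond outside the ring. From C5 runs a chain of C7, N2 and C6, joined by double bonds, with a formal positive charge on N2 and a formal negative charge on C6. In the step, C6-C4 forms and C4-C5 breaks, which opens the three-membered ring. C7-C5 rises to a double bond. The product is a six-membered ring of C4, C6, N2, C7, C5 and the carbon bearing the hydrogen. It carries no formal charges, and C5 now bears a double bond on each side, an allene unit within the ring.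

Barriers from the minimum at the reactant end of the path, in electronic energy, in the gas phase, on geometries optimised at B3LYP-D3(BJ)/def2-SVP. This step's barrier is 43.6 kcal/mol at B3LYP/def2-SVP and 40.7 kcal/mol at B3LYP-D3(BJ)/def2-SVP: it moves by -2.9 kcal/mol. Eight of ten of the 38 steps of its class computed alike show a move between -2.1 kcal/mol and -0.4 kcal/mol, with a median of -1.3 kcal/mol: this step lies under the lower end of that span. The rule to carry over to a next step of this class computed alike: barrier at B3LYP/def2-SVP plus the class's median gives the barrier at B3LYP-D3(BJ)/def2-SVP, within 0.9 kcal/mol for eight of ten or more of the steps counted. Left as it stands, this step's 43.6 kcal/mol at B3LYP/def2-SVP lies 2.9 kcal/mol from its barrier at B3LYP-D3(BJ)/def2-SVP; adding the median gives 42.3 kcal/mol and leaves 1.6 kcal/mol: outside the allowance. This step belongs to the 38 steps counted.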